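Read as drawn, `Cc1cccc([C:7](=[O:9])[CH2:3][SiH:8](C)C)c1>>Cc1cccc([C:7]([O:9][SiH:8](C)C)=[CH2:3])c1` has a dimethylsilyl group on a methylene carbon, and that methylene carbon stands next to a ketone carbonyl whose carbon also carries a methyl-substituted benzene ring. The step drawn here, read from left to right, is a 1,3-shift of a silyl group from carbon to oxygen.

In the reactant, the carbonyl carbon C7 is double-bonded to O9 and bears two carbon substituents: the benzene ring and the methylene carbon C3. The ring is six-membered and carries one methyl group, meta to the ring carbon joined to C7. C3 bears two hydrogens and is bonded to C7 and to the silicon atom Si8. Beyond C3, Si8 bears one hydrogen and two methyl groups. O9 is bonded to C7 alone, and Si8 and O9 share no bond: the chain that connects them runs through C3 and C7. The Si8-O9 bond forms. The Si8-C3 bond breaks. C3-C7 rises to a double bond, and C7-O9 drops to a single bond. Si8 keeps its hydrogen and its two methyl groups, C3 keeps its two hydrogens, and C7 keeps the benzene ring; none of these substituents has a bond that changes. The product is a silyl enol ether, and what is new in it is the oxygen link between C7 and Si8 and the terminal methylene C3, now double-bonded to C7.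

Electronic energies in the gas phase, barriers from the reactant at its lowest located minimum; both levels on geometries from B3LYP-D3(BJ)/def2-SVP. This step's barrier reads 32.1 kcal/mol at B3LYP-D3(BJ)/def2-SVP and 28.9 kcal/mol at ωB97M-V/def2-TZVP, a move by -3.2 kcal/mol. Among the 118 steps of its class computed alike the median move is -3.5 kcal/mol; between -4.1 kcal/mol and -2.7 kcal/mol lie eight of ten: this step lies inside that span. A next step of this class computed alike: its barrier at B3LYP-D3(BJ)/def2-SVP plus the class's median, give or take 0.8 kcal/mol, is what to expect at ωB97M-V/def2-TZVP: it held in eight of ten or more of these steps. For this step too the sum came within the allowance: 28.6 kcal/mol, 0.3 kcal/mol from its barrier at ωB97M-V/def2-TZVP; with nothing added the two barriers lie 3.2 kcal/mol apart; this step is one of the 118 steps counted.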